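I start with what the forecaster could see. It had the two drawn structures, the list of bonds that change, the level and the medium. It had no number from any calculation. I put myself in the same seat before I look further.

To name the players: partner A is `[H]/[C-:5]=[N+:1](C)/C(C)=N/[H]`, which bears N1 and C5, and partner B is `[CH4:8]`, which bears H8 and C8. The whole step is `[H]/N=C(C)/[N+:1](C)=[C-:5]/[H].[CH4:8]>>[H]/N=C(\C)[N:1](C)[CH2:5][CH3:8]`. I read the drawing. C5 carries a formal negative charge and one hydrogen. N1 carries the formal positive charge, a methyl group and the amidine carbon. Methane offers H8 on C8. In the product C5 holds both the former H8 and C8. So C5-H8 forms, C5-C8 forms, and C8-H8 breaks. Three atoms take part, and they close a ring of three at the saddle point.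

Now the forecaster's reasoning. The forecaster pictured C5 as a divalent carbon whose empty orbital would be filled by the lone pair on N1. It reasoned, mistakenly, that the amidine group should push further electron density the same way, when in fact that group's C=N is an acceptor that competes for the lone pair on N1. The forecaster judged that such a carbon should be nucleophilic, and that an unactivated bond of methane would want the opposite. The forecaster concluded that the barrier should be costly for that reason. On geometry, the forecaster thought that the hydrogen would commit while the carbon-carbon contact would still be long. It expected the bond from C8 to H8 to be clearly stretched at that point. On position, the forecaster argued that giving up the nitrogen stabilization should push the saddle point onward, but that the energy release should pull it back. The forecaster guessed a central transition state.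

I turn to the calculation, geometry first. The saddle point shows 1.21 Å for C5-H8 and 2.30 Å for C5-C8 and 1.45 Å for C8-H8 at the transition state. For scale, the calculation gives C8-H8 measuring 1.10 Å at the reactant end of the path. At the other end it gives C5-C8 measuring 1.53 Å at the product end of the path. The saddle point carries a single imaginary frequency of 1185i cm-1. I ask what moves in that mode: of the stretching of the three forming and breaking bonds in the imaginary mode, C8-H8 makes up 80%.

Next I want the bonding. A convention is needed: by bond order is meant the Wiberg bond order in the IAO basis, by charge the IAO charge, at B3LYP-D3(BJ)/def2-SVP. The calculation gives a bond order of 0.64 for C5-H8 at the transition state and a bond order of 0.31 for C8-H8. For the heavy-atom contact, the bond order of C5-C8 at the transition state, 0.53, is smaller than that of C5-H8, 0.64. The link to nitrogen shows a bond order of 1.30 for C5-N1 at the transition state. As an overall figure, the three forming and breaking bonds have made 63% of their change in bond order on average. On the flow of charge between the two molecules, partner A has taken up 0.07 e of charge at the transition state.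

Now the energies. Another convention: energies are given in electronic energy at ωB97M-V/def2-TZVP//B3LYP-D3(BJ)/def2-SVP in the gas phase, unless something else is named, and a barrier is counted from the complex of the two partners. The calculation gives a barrier of 29.3 kcal/mol in electronic energy above the complex of the two partners at ωB97M-V/def2-TZVP//B3LYP-D3(BJ)/def2-SVP in the gas phase. For the step as a whole it gives a reaction energy of -53.1 kcal/mol in electronic energy between the minima at the two ends of the path at ωB97M-V/def2-TZVP//B3LYP-D3(BJ)/def2-SVP in the gas phase.

I go through the verdicts one at a time. On the carbon-carbon distance: the blind forecast of 2.25 Å for C5-C8 at the transition state came out 0.05 Å too short, which counts as a hit. On the breaking bond of methane: the forecast of 1.35 Å for C8-H8 came out 0.10 Å too short, which counts as a hit. On the place of the saddle point along the path: the blind forecast that the transition state would be central does not hold: the saddle point is late. On the height of the climb: the blind forecast of 36.0 kcal/mol for the barrier in electronic energy above the complex of the two partners at ωB97M-V/def2-TZVP//B3LYP-D3(BJ)/def2-SVP in the gas phase came out 6.7 kcal/mol too high.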